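`C[CH2:5][NH:9][C:1](N)=O>>[H]/[N:9]=[CH:5]\C.N[CH:1]=O`

On the way to the transition state, is it the hydrogen leaving the methylene group next to nitrogen whose charge turns negative by more than that of any other reacting atom?

The starting material is an ethyl urea: an ethyl group on one nitrogen of the urea, a free amino group on the other side of the carbonyl carbon. It splits into an imine of acetaldehyde and formamide. C1-H5 forms, while C5-H5 and N9-C1 break, in a ring of four reacting atoms. In the calculation, the product end of the path is one complex in which the product molecules lie side by side.

In e, and in the order reactant end of the path, transition state, product end, the named atoms bear these IAO charges, at B3LYP-D3(BJ)/def2-SVP: H5 0.13, 0.01, 0.08; C5 -0.12, 0.13, 0.07; N9 -0.36, -0.42, -0.43; C1 0.50, 0.41, 0.31.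

H5 starts as one of the two hydrogens on the methylene carbon of the ethyl group and finishes as the formyl hydrogen of formamide; among the named atoms H5 has become more negative by 0.12 e on the way to the transition state, more than any other. C5 is that methylene carbon, with a methyl group on one side and the urea nitrogen on the other, and among the named atoms C5 has become more positive by 0.25 e on the way to the transition state, more than any other.

Bond by bond, the Wiberg order (IAO basis, at B3LYP-D3(BJ)/def2-SVP) at the reactant end of the path, the transition state, the product end: C1-H5 0.00, 0.58, 0.90; C5-H5 0.94, 0.23, 0.00; N9-C1 1.15, 0.67, 0.00; C5-N9 1.00, 1.29, 1.98.

C5-H5 is the bond from the methylene carbon to the travelling hydrogen, and N9-C1 ties the ethyl-bearing nitrogen to the carbonyl carbon; among the bonds that form or break the one furthest along at the transition state is C5-H5, which breaks, at 75% of its change in bond order; the one least far along is N9-C1, which breaks, at 42%. In the mode that belongs to the single imaginary frequency of 1226i cm-1 at the transition state, C5-H5 has the largest share of the stretching of the three forming and breaking bonds: 54%. Added up over the changing bonds that end at one atom, the Wiberg orders at the reactant end of the path, at the transition state and at the product end come to: H5 (C1-H5 and C5-H5): 0.94, 0.81, 0.90, at the transition state neither lowest nor highest by as much as 0.10; C5 (C5-H5 and C5-N9): 1.94, 1.52, 1.98, lowest at the transition state.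

For this step of the ethyl urea the computed path has a 96.0 kcal/mol barrier in electronic energy above the minimum at the reactant end of the path at ωB97M-V/def2-TZVP//B3LYP-D3(BJ)/def2-SVP in the gas phase.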